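Two nitrone additions, with one group swapped on the alkene. The ethyl member as drawn: `C=C/[CH:6]=[N+:4](/C)[O-:8].CC[C:9](C)=[CH2:3]>>C=C[C@H:6]1[N:4](C)[O:8][C@@:9](C)(CC)[CH2:3]1`. The nitrone `C=C/[CH:6]=[N+:4](/C)[O-:8]` has a vinyl group on C6 and a methyl on N4, with O8 on N4. The alkene `CC[C:9](C)=[CH2:3]` has a methyl and an ethyl on C9, and C3 is a bare methylene end. C6-C3 forms and O8-C9 forms, and the product `C=C[C@@H]1C[C@](C)(CC)ON1C` has a ring of five atoms.

The acetamido member keeps the same nitrone and takes the alkene `CC(=O)N[C:9](C)=[CH2:3]`. The ethyl group on C9 is replaced by an acetamido group, bound through its nitrogen. The change therefore sits directly on an atom that gains a bond.

The forecaster pictured C3 as the nucleophilic end, with positive character developing at C9. Ethyl was thought to be a weak inductive donor, unable to spread that charge. The forecaster reasoned that the nitrogen lone pair on C9 would raise the alkene's filled orbital and stabilise the positive character. The size of the acetamido group at C9 was expected to pull the other way. A contact between the amide hydrogen and the nitrone oxygen in the complex should also inflate the barrier measured from there. The forecaster concluded that the acetamido member would have the lower barrier and that these two effects would trim the gap.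

Energies are given in electronic energy at ωB97M-V/def2-TZVP//B3LYP-D3(BJ)/def2-SVP in the gas phase and a barrier is counted from the complex of the two partners, unless something else is named. The blind forecast that the acetamido member would have the lower barrier does not hold: the barrier in electronic energy above the complex of the two partners at ωB97M-V/def2-TZVP//B3LYP-D3(BJ)/def2-SVP in the gas phase for the acetamido member, 26.2 kcal/mol, is higher than that for the ethyl member, 21.8 kcal/mol. On the size of the gap, the blind forecast of 2.0 kcal/mol for the gap by which the acetamido member would lie below the other, both barriers taken in electronic energy above the complex of the two partners at ωB97M-V/def2-TZVP//B3LYP-D3(BJ)/def2-SVP in the gas phase, came out 6.4 kcal/mol too large. Going from one member to the other, the barrier in electronic energy above the complex of the two partners at ωB97M-V/def2-TZVP//B3LYP-D3(BJ)/def2-SVP in the gas phase of the acetamido member lies 4.4 kcal/mol above that of the ethyl member. For comparison, the ethyl member has a barrier of 19.6 kcal/mol in electronic energy above the complex of the two partners at B3LYP-D3(BJ)/def2-SVP in the gas phase for the ethyl member. The acetamido member has a barrier of 24.8 kcal/mol in electronic energy above the complex of the two partners at B3LYP-D3(BJ)/def2-SVP in the gas phase for the acetamido member.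

Now each transition state. Charges are IAO charges and bond orders are Wiberg bond orders in the IAO basis, at B3LYP-D3(BJ)/def2-SVP. The swapped group stands on C9. The bond to look at next is O8-C9. O8-C9 at the transition state of the ethyl member, 2.09 Å, is shorter than that bond at the transition state of the acetamido member, 2.15 Å. The other new bond is C6-C3, at the far end of the alkene. C6-C3 at the transition state of the acetamido member, 2.09 Å, is shorter than that bond at the transition state of the ethyl member, 2.17 Å. Back on the atoms of the new carbon-oxygen bond, the charge on C9 at the transition state of the ethyl member, 0.10 e, is more negative than that at the transition state of the acetamido member, 0.17 e. On the oxygen itself, the charge on O8 at the transition state of the ethyl member, -0.45 e, is more positive than that at the transition state of the acetamido member, -0.48 e. At the other pair of atoms, the two members are about the same in the charge on C6 and the charge on C3, all at the transition state.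

How evenly do the bonds change? At the transition state of the ethyl member, C6-C3 and O8-C9 are about equally far along, and the transition state of the ethyl member is central. For the other member, the transition state of the acetamido member is early. As for where the step ends, the reaction energy in electronic energy between the minima at the two ends of the path at ωB97M-V/def2-TZVP//B3LYP-D3(BJ)/def2-SVP in the gas phase for the ethyl member, -23.0 kcal/mol, is higher than that for the acetamido member, -24.3 kcal/mol.

Does the barrier go along with the C6-C3 distance at the transition state?

In this pair the lower barrier in electronic energy above the complex of the two partners at ωB97M-V/def2-TZVP//B3LYP-D3(BJ)/def2-SVP in the gas phase goes with the longer C6-C3 distance at the transition state.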